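Read off the structures as drawn, `O=c1o[cH:6][cH:8][c:7](-c2ccccc2)[cH:4]1.CO[C:3]#[CH:2]>>CO[C:3]1=[CH:2][C@@H:4]2C(=O)O[C@H:6]1[CH:8]=[C:7]2c1ccccc1` puts a phenyl group on C7 of the pyrone ring and a methoxy group on C3 of the alkyne. As drawn, from left to right, this step is a Diels-Alder reaction of a 2-pyrone with an alkyne.

In the pyrone, the four ring carbons C4, C7, C8 and C6 form an unbroken chain, and the two ends of that chain, C4 and C6, are the carbons that react. C4 bears one hydrogen and is bonded to the lactone carbonyl carbon; C6 bears one hydrogen and is bonded to the ring oxygen. C7, next to C4, carries the phenyl group, and C8, between C7 and C6, carries a hydrogen. The ring oxygen and the carbonyl carbon complete the six-membered ring of the pyrone and bear no labels. On the alkyne, C3 carries the methoxy group through its oxygen, and C2 is the terminal carbon with its hydrogen.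

Two new carbon-carbon bonds are drawn. C4-C2 forms between the carbon beside the carbonyl and the terminal alkyne carbon, and C6-C3 forms between the carbon beside the ring oxygen and the carbon bearing the methoxy group. Within the chain of the pyrone, C4-C7 drops to a single bond, C8-C6 drops to a single bond, and C7-C8 rises to a double bond. C2-C3, a triple bond in the alkyne, stands as a double bond in the product. That product is a bicyclic lactone with C4 and C6 as bridgeheads, each now a saturated carbon bearing one hydrogen, joined by three bridges: the lactone unit, the double bond C7-C8 with its phenyl group, and the double bond C2-C3 with its methoxy group.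

Both barriers are electronic energies in the gas phase, counted from the separated molecules, on geometries from B3LYP-D3(BJ)/def2-SVP. At M06-2X/def2-TZVP this step's barrier is 22.5 kcal/mol, at ωB97M-V/def2-TZVP 21.8 kcal/mol: a move by -0.7 kcal/mol. That move has a median of -0.6 kcal/mol in its class (77 steps computed alike) and runs from -0.9 kcal/mol to +0.1 kcal/mol in eight of ten: this step lies inside that span. For a next step of this class computed alike: add the class's median to the barrier at M06-2X/def2-TZVP and allow for 0.7 kcal/mol: in eight of ten or more of these steps the sum lay that near the barrier at ωB97M-V/def2-TZVP. For this step the sum is 21.9 kcal/mol and the barrier at ωB97M-V/def2-TZVP 21.8 kcal/mol: 0.1 kcal/mol apart, within the allowance; taken as it is, the barrier at M06-2X/def2-TZVP misses that at ωB97M-V/def2-TZVP by 0.7 kcal/mol; this step is itself among the 77 steps counted.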